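Take a look with me at the reaction as drawn: `[H]/N=[C:5](/C)[O:4]/[CH:3]=[CH:1]/N.[CH4:2]>>C[C:5](=N)[CH3:2].N[CH2:1][CH:3]=[O:4]`. What sits on the reacting atoms? C1 carries an amino group and a double bond to C3. C3 carries O4, and O4 sits between C3 and C5. C5 carries a methyl group and a double bond to nitrogen. C2, on the other side, carries nothing but hydrogens, H2 among them. To keep the two molecules apart, note that partner A is `[CH4:2]`, which bears C2 and H2, and partner B is `[H]/N=[C:5](/C)[O:4]/[CH:3]=[CH:1]/N`, which bears C1, C3, O4 and C5.

Which bonds have to change? You can read that off as well. C2-C5 forms and C1-H2 forms, while H2-C2 breaks and O4-C5 breaks. C1-C3 drops to a single bond and C3-O4 rises to a double bond. Follow the atoms around and you see that H2 has to pass from C2 to C1, and that C2 has to take the place of O4 on C5. The reacting atoms form a ring of six atoms at the transition state.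

What might you say before any calculation? The forecaster reasoned that partner A was a poor reactant, since H2-C2 was strong and nonpolar. The forecaster reasoned that breaking H2-C2 with no metal or strongly basic site would force the transition state high in energy. The forecaster expected H2-C2 to be further along than C2-C5 at the transition state, since heavy-atom bond formation should lag behind light-atom motion. The forecaster pictured H2-C2 stretched at the transition state and C2-C5 still long.

Now to the geometry, with two lengths to begin with: the calculation has H2-C2 at 1.10 Å at the reactant end of the path and O4-C5 at 1.38 Å. And at the saddle point? The optimised structure has C2-C5 at 2.13 Å and C1-H2 at 1.54 Å and H2-C2 at 1.32 Å and O4-C5 at 2.44 Å at the transition state. For the new bond to C5, the forecast of 2.20 Å for C2-C5 is 0.07 Å longer than the calculated value and counts as a hit. The forecast of 1.40 Å for H2-C2 is 0.08 Å longer than the calculated value and counts as a hit.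

How far has each bond come? Bond orders are Wiberg bond orders in the IAO basis and charges are IAO charges, at B3LYP-D3(BJ)/def2-SVP. O4-C5 stands at 88% of its change in bond order at the transition state, while H2-C2 stands at 45% of its change in bond order. On the two forming bonds, C2-C5 stands at 38% of its change in bond order and C1-H2 stands at 35% of its change in bond order. The blind forecast that H2-C2 would be further along than C2-C5 at the transition state has the numbers leaning in its favour: they put H2-C2 ahead, though not by enough on every measure for a firm call. What of C1-C3 and C3-O4? Here the saddle point carries a bond order of 1.25 for C1-C3 at the transition state and a bond order of 1.60 for C3-O4.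

Where does this point lie between the two ends? The saddle point is central, and along the path the bonds change in one stage. As for the sequence, along the path H2-C2 lags behind O4-C5, and along the path H2-C2 and C1-H2 change together. Which atoms move in the crossing itself? The saddle point has a single imaginary frequency of 1291i cm-1. C1-H2 makes up 55% of the stretching of the four forming and breaking bonds in the imaginary mode, and H2-C2 makes up 44% of the stretching of the four forming and breaking bonds in the imaginary mode. Which partner gives electrons? Partner A has given up 0.06 e of charge at the transition state, and partner B has taken up 0.06 e of charge at the transition state.

How high is the climb, then? The level is M06-2X/def2-TZVP//B3LYP-D3(BJ)/def2-SVP in the gas phase and the energies are given in electronic energy, unless something else is named; a barrier is counted from the complex of the two partners. The calculation arrives at a barrier in electronic energy above the complex of the two partners at M06-2X/def2-TZVP//B3LYP-D3(BJ)/def2-SVP in the gas phase that comes to 99.8 kcal/mol. The blind forecast of 70.0 kcal/mol for the barrier in electronic energy above the complex of the two partners at M06-2X/def2-TZVP//B3LYP-D3(BJ)/def2-SVP in the gas phase lies 29.8 kcal/mol under the calculated value. And where does the step end? It closes with a -5.9 kcal/mol reaction energy in electronic energy between the minima at the two ends of the path at M06-2X/def2-TZVP//B3LYP-D3(BJ)/def2-SVP in the gas phase.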